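Look at the starting molecule with me: `C/[N:3]=[C:9](/N)[C:8](=[O:2])[NH:5]O`. You see an amidine carbon, C9, double-bonded to N3, which carries a methyl group, and bearing an amino group as well. C9 is joined to the carbonyl carbon C8, whose oxygen is O2. C8 also holds N5, and N5 bears a hydrogen and a hydroxyl group.

Now the product: `C[N:3]([C:9](N)=[C:8]=[O:2])[NH:5]O`. Where has N5 gone? It has left C8 and sits on N3. Read the two drawings side by side and you can write down the changes yourself. N5-N3 forms. N5-C8 breaks. C8-C9 rises to a double bond, and C9-N3 drops to a single bond. What remains at C8 is a ketene unit, with C8 doubly bonded to both C9 and O2. In short, the hydroxyamino group migrates from carbon to nitrogen across the C8-C9 link.

Which atoms have to come together for that? N5, C8, C9 and N3 close a ring of four atoms at the transition state, and O2 stays outside that ring.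

How high is the climb? You need a convention before you can read an energy, and here it is: energies are given in electronic energy at ωB97M-V/def2-TZVP//B3LYP-D3(BJ)/def2-SVP in the gas phase, unless something else is named, and a barrier is counted from the minimum at the reactant end of the path. For this migration the calculation finds a barrier of 86.2 kcal/mol in electronic energy above the minimum at the reactant end of the path at ωB97M-V/def2-TZVP//B3LYP-D3(BJ)/def2-SVP in the gas phase. And where does the path end? At the far side the computed profile has a reaction energy of 49.4 kcal/mol in electronic energy between the minima at the two ends of the path at ωB97M-V/def2-TZVP//B3LYP-D3(BJ)/def2-SVP in the gas phase.

Now put yourself in the position of someone who has the two drawings and a collection of related cases. What do the members share?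

The members of the class share this much: N5-N3 forms, N5-C8 breaks, and C8-C9 and C8-O2 and C9-N3 change their bond order, from one reactant molecule, in the RGD1 data set, computed anew at B3LYP-D3(BJ)/def2-SVP. Nothing else is shared by rule. The numbers of the class are counted over 43 of the reactions of this class from the RGD1 data set that we have computed anew, each with a path of our own that joins its two ends.

What does this collection tell you about barriers? Its anchor is a median barrier of the class of 86.4 kcal/mol in electronic energy above the minimum at the reactant end of the path. Toward the bottom of the spread you find a 10th-percentile barrier of the class of 71.1 kcal/mol. For the far end of the path there is a median reaction energy of the class of 54.1 kcal/mol in electronic energy.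

How does that serve for our molecule? Here is the test: the class card's estimate of 86.5 kcal/mol for the barrier in electronic energy above the minimum at the reactant end of the path at ωB97M-V/def2-TZVP//B3LYP-D3(BJ)/def2-SVP in the gas phase, made without this reaction, came out 0.3 kcal/mol too high. How good is such an estimate across the collection? The count yields a mean absolute error of 9.7 kcal/mol for the card's own estimate of the barrier in electronic energy (the median of the other members), each member left out in turn.

The same game can be played with the geometry of the saddle point. What do the related cases say about the two bonds of the migration? They show a median N5-N3 length of 1.81 Å at the transition states of the class and a median N5-C8 length of 1.57 Å, with a 10th-percentile N5-C8 length of 1.55 Å. For the new bond, the class card's estimate of 1.81 Å for N5-N3 at the transition state, made without this reaction, came out 0.04 Å too long. For the old one, the class card's estimate of 1.57 Å for N5-C8 at the transition state, made without this reaction, came out 0.01 Å too long. The optimised saddle point of our own reaction has 1.77 Å for N5-N3 and 1.56 Å for N5-C8 at the transition state.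

One question is left: which of the two bonds has travelled further at that point? You need a yardstick for this, and by bond order is meant the Wiberg bond order in the IAO basis, at B3LYP-D3(BJ)/def2-SVP. By that yardstick, N5-N3 is further along than N5-C8 at the transition state, and along the path the transition state is central.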